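The bonds to make and break can be read straight from `CC(=O)OC[CH2:4][C:6](=[O:1])[N-:2][N+:3](C)(C)C>>CC(=O)OC[CH2:4][N:2]=[C:6]=[O:1].C[N:3](C)C`: C4-N2 has to form, while C4-C6 and N2-N3 have to break. As drawn, from left to right, this step is a Curtius-type rearrangement of an N-acyl aminimide, the carbon group passing from the acyl carbon to nitrogen as the tertiary amine leaves.

Start with what is in the flask at the beginning. The starting material `CC(=O)OC[CH2:4][C:6](=[O:1])[N-:2][N+:3](C)(C)C` carries a negative formal charge on N2 and a positive one on N3, and N3 holds three methyl groups. C6 is the acyl carbon, with O1 on it, and C4 is the methylene carbon joined to C6. An ester group stands at the other end of the two-carbon chain, and it is drawn alike on both sides. On the right, `CC(=O)OC[CH2:4][N:2]=[C:6]=[O:1]` has C4 on N2, and C6-N2 rises to a double bond. The amine `CN(C)C` leaves as a neutral molecule.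

The drawing alone gives no height for the barrier to breaking two bonds and making one. So how high is it, and how much does the number depend on the level used? And how much energy does the step give back?

The saddle point and the minima on both sides were optimised at B3LYP-D3(BJ)/def2-SVP. Every other level here is a single point on those same geometries, so the structures stay put and only the energy recipe changes. For the energies, unless something else is named, barriers are counted from the reactant at its lowest located minimum and given in electronic energy, in the gas phase, at B3LYP-D3(BJ)/def2-SVP.

Two other levels are on hand, and the one with the nearest name comes first. In electronic energy in the gas phase, the change from B3LYP-D3(BJ)/def2-SVP to B3LYP/def2-SVP//B3LYP-D3(BJ)/def2-SVP lowers the barrier, counted from the reactant at its lowest located minimum, by 1.7 kcal/mol. The second level carries a different name in both parts, method and basis set. In electronic energy in the gas phase, the change from B3LYP-D3(BJ)/def2-SVP to M06-2X/6-311+G(d,p)//B3LYP-D3(BJ)/def2-SVP raises the barrier, counted from the reactant at its lowest located minimum, by 5.4 kcal/mol.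

Now for the barriers themselves, each with its level attached. With the saddle point and the minima on both sides kept as optimised at B3LYP-D3(BJ)/def2-SVP, the barrier in electronic energy above the reactant at its lowest located minimum in the gas phase comes to 35.8 kcal/mol at B3LYP-D3(BJ)/def2-SVP, 34.1 kcal/mol at B3LYP/def2-SVP and 41.2 kcal/mol at M06-2X/6-311+G(d,p).

That leaves the other side of the saddle point, where the two products have parted. The step carries a -14.7 kcal/mol reaction energy in electronic energy between the separate, relaxed molecules of the two sides at B3LYP-D3(BJ)/def2-SVP in the gas phase. Next in line stands a -23.3 kcal/mol reaction energy in electronic energy between the separate, relaxed molecules of the two sides at B3LYP/def2-SVP//B3LYP-D3(BJ)/def2-SVP in the gas phase. The last entry for the step is a -11.4 kcal/mol reaction energy in electronic energy between the separate, relaxed molecules of the two sides at M06-2X/6-311+G(d,p)//B3LYP-D3(BJ)/def2-SVP in the gas phase.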